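Which groups sit on the reacting atoms? In `Fc1ccc([C:5]([CH:1]=[CH2:4])=[CH2:6])cc1` the carbon C5 carries a para-fluorophenyl group, and its neighbours C1 and C6 carry none. In `O=[N+]([O-])[C:2]#[C:9]C(F)(F)F` the triple bond joins C2, which bears a nitro group, to C9, which bears a trifluoromethyl group.

What do the two molecules become? The step as drawn is `Fc1ccc([C:5]([CH:1]=[CH2:4])=[CH2:6])cc1.O=[N+]([O-])[C:2]#[C:9]C(F)(F)F>>O=[N+]([O-])[C:2]1=[C:9](C(F)(F)F)[CH2:4][CH:1]=[C:5](c2ccc(F)cc2)[CH2:6]1`. The step drawn here, read from left to right, is a Diels-Alder reaction with an alkyne as the dienophile. Two bonds form, C4-C9 and C6-C2. C1-C5 rises to a double bond, while C4-C1 and C5-C6 each drop to a single bond and C2-C9 drops from a triple to a double bond. The product holds a six-membered ring of C1, C4, C9, C2, C6 and C5.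

How high should the climb be? The forecaster reasoned that the para-fluorophenyl group would donate into the diene and raise its highest occupied orbital. The nitro and trifluoromethyl groups were expected to pull down the lowest unoccupied orbital of the alkyne. A small gap should then keep the barrier low for an intermolecular cycloaddition. The forecaster argued that an alkyne would be somewhat more reluctant than an alkene because its in-plane pi bond would be less polarizable and its linear geometry would have to bend.

How much energy should the step release? The forecaster reasoned that two pi bonds would give way to two sigma bonds in a new ring. It thought the loss of the high-energy triple bond should make the step more exothermic than with an alkene. The substituents were expected to temper this only slightly.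

What does the saddle point cost? For the numbers here, what follows is electronic energy at ωB97M-V/def2-TZVP on geometries from B3LYP-D3(BJ)/def2-SVP in the gas phase, with each barrier counted from the separated molecules, wherever nothing else is named. The calculation arrives at a barrier of 6.6 kcal/mol at ωB97M-V/def2-TZVP//B3LYP-D3(BJ)/def2-SVP in the gas phase, in electronic energy, above the separated molecules. The blind forecast of 15.0 kcal/mol for the barrier in electronic energy above the separated molecules at ωB97M-V/def2-TZVP//B3LYP-D3(BJ)/def2-SVP in the gas phase lies 8.4 kcal/mol over the calculated value.

What happens to that figure as the kind of energy changes? One step on stands a barrier of 7.5 kcal/mol at ωB97M-V/def2-TZVP//B3LYP-D3(BJ)/def2-SVP in the gas phase, in electronic energy with zero-point energy, above the separated molecules. Enthalpy brings a barrier of 7.2 kcal/mol at ωB97M-V/def2-TZVP//B3LYP-D3(BJ)/def2-SVP in the gas phase, in enthalpy, above the separated molecules. Free energy comes with a barrier of 21.8 kcal/mol at ωB97M-V/def2-TZVP//B3LYP-D3(BJ)/def2-SVP in the gas phase, in free energy (harmonic, 1 atm), above the separated molecules. The treatment of low modes leads to a barrier of 22.5 kcal/mol at ωB97M-V/def2-TZVP//B3LYP-D3(BJ)/def2-SVP in the gas phase, in free energy (low modes after Grimme, 1 atm), above the separated molecules.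

The standard state of a free energy names the reference amount of each species, a fixed pressure for a gas or a fixed molar concentration for dissolved molecules. On the molar scale the harmonic treatment gives a barrier of 19.9 kcal/mol at ωB97M-V/def2-TZVP//B3LYP-D3(BJ)/def2-SVP in the gas phase, in free energy (harmonic, 1 M), above the separated molecules. The low-mode treatment on that scale gives a barrier of 20.6 kcal/mol at ωB97M-V/def2-TZVP//B3LYP-D3(BJ)/def2-SVP in the gas phase, in free energy (low modes after Grimme, 1 M), above the separated molecules.

From where is the count made? The other zero is the complex that the two molecules form at the reactant end of the path. There the calculation places a barrier of 11.4 kcal/mol at ωB97M-V/def2-TZVP//B3LYP-D3(BJ)/def2-SVP in the gas phase, in electronic energy, above the complex of the two partners. The free-energy counterpart is a barrier of 13.5 kcal/mol at ωB97M-V/def2-TZVP//B3LYP-D3(BJ)/def2-SVP in the gas phase, in free energy (low modes after Grimme, 1 atm), above the complex of the two partners.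

Where does the step lead? The path spans a -82.4 kcal/mol reaction energy at ωB97M-V/def2-TZVP//B3LYP-D3(BJ)/def2-SVP in the gas phase, in electronic energy, between the minima at the two ends of the path. The geometry method has a -81.7 kcal/mol reaction energy at B3LYP-D3(BJ)/def2-SVP in the gas phase, in electronic energy, between the minima at the two ends of the path. The two sides show a -87.3 kcal/mol reaction energy at ωB97M-V/def2-TZVP//B3LYP-D3(BJ)/def2-SVP in the gas phase, in electronic energy, between the separate, relaxed molecules of the two sides. The blind forecast of -50.0 kcal/mol for the reaction energy in electronic energy between the separate, relaxed molecules of the two sides at ωB97M-V/def2-TZVP//B3LYP-D3(BJ)/def2-SVP in the gas phase lies 37.3 kcal/mol over the calculated value.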